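`C1COC([CH:3]=[O+:9][BH3-:8])O1`

The question: for the step drawn below, which bonds change, how high is the barrier, and where on the path does the transition state lie?

Begin with the atoms as drawn. The molecule holds a five-membered ring with two oxygen atoms. Both of these oxygens are bonded to the same ring carbon, and the other two ring carbons are methylene groups. The ring carbon between the two oxygens is bonded to C3. C3 carries one hydrogen of its own and is joined by a double bond to O9. O9 bears a formal positive charge and is bonded to B8. B8 bears a formal negative charge and carries three hydrogens, one of which is named H8.

The step as drawn is `C1COC([CH:3]=[O+:9][BH3-:8])O1>>C1COC([CH2:3][O:9][BH2:8])O1`. The step drawn here, read from left to right, is a hydride shift from boron to carbon in the Lewis adduct of a borane and a carbonyl compound.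

Comparing the two sides of the drawing, H8 sits on B8 at the left and on C3 at the right. So H8-C3 forms and B8-H8 breaks. C3-O9 drops to a single bond. At the right, C3 carries two hydrogens, the former H8 and its own, and it stays bonded to the ring carbon. B8 keeps its two other hydrogens and stays bonded to O9, and the drawing shows neither formal charge any more. None of the ring bonds is among those that form or break.

Two conventions apply to the numbers. Unless something else is named, an energy here is an electronic energy at B3LYP-D3(BJ)/def2-SVP in the gas phase, and a barrier is counted from the minimum at the reactant end of the path. Bond orders are Wiberg bond orders in the IAO basis.

Take H8 between C3 and B8: 1% into the stretch of the path in which the bonds change, the electronic energy at B3LYP-D3(BJ)/def2-SVP in the gas phase stands at 14.9 kcal/mol above the minimum at the reactant end of the path; H8-C3 is 2.10 Å long (bond order 0.06), B8-H8 is 1.24 Å long (0.88). How high is the barrier? The calculation finds a barrier in electronic energy above the minimum at the reactant end of the path at B3LYP-D3(BJ)/def2-SVP in the gas phase that comes to 14.9 kcal/mol. Beside it stands a barrier in electronic energy above the minimum at the reactant end of the path at ωB97M-V/def2-TZVP//B3LYP-D3(BJ)/def2-SVP in the gas phase that comes to 13.2 kcal/mol. Where does the transition state lie? The transition state comes at 3% of the stretch of the path in which the bonds change. Judged by how far the bond changes have come at the transition state, 6% on average (under 40% early, over 60% late), the transition state is early; the per cent of the stretch says where it lies on the way, which is another measure. The path runs in one stage.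

Then look again at C3, H8 and B8: 51% into the stretch of the path in which the bonds change, the electronic energy at B3LYP-D3(BJ)/def2-SVP in the gas phase stands at 5.6 kcal/mol below the minimum at the reactant end of the path; H8-C3 is 1.22 Å long (bond order 0.62), B8-H8 is 1.49 Å long (0.27). At 51% of that stretch the path is not yet at its end: the energy there lies 39.1 kcal/mol above the minimum at the product end of the path. The step as a whole has a reaction energy in electronic energy between the minima at the two ends of the path at B3LYP-D3(BJ)/def2-SVP in the gas phase that comes to -44.7 kcal/mol.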